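Take a look at the reaction as drawn: `COc1ccc(C[S@@H+:2][SiH2-:1])cc1>>COc1ccc(C[S:2][SiH3:1])cc1`. What can you read off it before any energy comes in? Sulfur S2 carries three groups: the hydrogen H2, the silicon Si1, and a methylene that links it to a benzene ring with a methoxy group para to that methylene. S2 bears a formal plus charge. Its neighbour Si1 bears a formal minus charge and two hydrogens of its own. And on the right-hand side? Both charges are gone, and Si1 now carries three hydrogens, the former H2 among them. So you have one bond that breaks, S2-H2, and one new bond, Si1-H2. As drawn, from left to right, this step is a shift of a hydrogen from sulfur to silicon in the Lewis adduct of a silylene with a single thiol molecule, the second half of the insertion into the S-H bond, computed in the gas phase.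

Where do the structures come from? The saddle point and the minima on both sides were optimised at B3LYP-D3(BJ)/def2-SVP, and each other level here is a single point on those geometries. That leaves you two open questions. How high is the barrier of this step? And how far does that number differ from level to level?

Unless something else is named, barriers are counted from the reactant at its lowest located minimum and given in electronic energy, in the gas phase, at B3LYP-D3(BJ)/def2-SVP.

What does a single point at M06-2X/6-311+G(d,p) do to the barrier? With B3LYP-D3(BJ)/def2-SVP as the reference, M06-2X/6-311+G(d,p)//B3LYP-D3(BJ)/def2-SVP gives a barrier, counted from the reactant at its lowest located minimum, that is 2.1 kcal/mol higher, in electronic energy in the gas phase. And a single point at ωB97M-V/def2-TZVP? With B3LYP-D3(BJ)/def2-SVP as the reference, ωB97M-V/def2-TZVP//B3LYP-D3(BJ)/def2-SVP gives a barrier, counted from the reactant at its lowest located minimum, that is 4.0 kcal/mol higher, in electronic energy in the gas phase.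

Now for the barriers themselves, which are what you will meet in a paper. Keeping the structures of the saddle point and of the minima on both sides as B3LYP-D3(BJ)/def2-SVP gave them, the barrier in electronic energy above the reactant at its lowest located minimum in the gas phase is 16.1 kcal/mol at B3LYP-D3(BJ)/def2-SVP, 18.2 kcal/mol at M06-2X/6-311+G(d,p) and 20.1 kcal/mol at ωB97M-V/def2-TZVP.

What about the two ends of the step, reactant and product? The level of the optimisation returns a reaction energy of -43.4 kcal/mol in electronic energy between the reactant and the product, each at its lowest located minimum at B3LYP-D3(BJ)/def2-SVP in the gas phase. The first single-point level gives you a reaction energy of -45.2 kcal/mol in electronic energy between the reactant and the product, each at its lowest located minimum at M06-2X/6-311+G(d,p)//B3LYP-D3(BJ)/def2-SVP in the gas phase. The second gives you a reaction energy of -44.9 kcal/mol in electronic energy between the reactant and the product, each at its lowest located minimum at ωB97M-V/def2-TZVP//B3LYP-D3(BJ)/def2-SVP in the gas phase.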